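The forecaster thought at once of a six-atom cyclic shift. I follow that thought with the structures before me. The reactant is `CO/[CH:3]=[CH:6]/[O:9][CH2:8]/[CH:4]=[CH:5]/C`. The product is `CO[C@H:3]([C@@H:5](C)[CH:4]=[CH2:8])[CH:6]=[O:9]`. I trace the chain: C3, C6, O9, C8, C4, C5. Six atoms, open at the ends. C3 carries a methoxy group. C5 carries a methyl group. What must happen can be read off the drawings. C3-C5 forms. O9-C8 breaks. C6-O9 rises to a double bond, and an aldehyde appears. C8-C4 rises to a double bond too. C3-C6 drops to a single bond. C4-C5 drops to a single bond. I commit to that list and move on.

Now the forecaster's reasoning toward its guesses. The forecaster pictured the six atoms in a chair. The forecaster reasoned that the methoxy oxygen on C3 would polarise the vinyl part and steady the reorganising array, so that the barrier should lie below that of an unsubstituted parent. The methyl group on C5 was expected to change the barrier hardly at all. On the geometry, the forecaster expected the breaking carbon-oxygen distance to be the shorter of the two. It reasoned that bonds to oxygen are shorter by nature, and it thought that bond breaking would lag slightly with such a substituent. The forecaster assumed that both bonds would be roughly midway in their change. It thought that the gain from the new carbonyl group would still be unexpressed at the saddle point, so that the transition state should be central.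

That is the forecast. Now I go through the calculation, geometry before energy.

The reacting atoms form a ring of six atoms at the transition state, in a chair. I start with the new carbon-carbon contact. The optimised saddle point has C3-C5 measuring 2.40 Å at the transition state. On this distance, the forecast of 2.30 Å for C3-C5 was 0.10 Å too short, which counts as a hit. For scale, I note where the bond ends up: C3-C5 measuring 1.54 Å at the product end of the path.

Next the ether bond. It starts with O9-C8 measuring 1.42 Å at the reactant end of the path. The saddle point shows O9-C8 measuring 2.03 Å at the transition state. The forecast of 1.92 Å for O9-C8 was 0.11 Å too short, which counts as a hit.

Distances are one measure. How far have the bonds come in bond order? A convention is needed here: the charges are IAO charges and the bond orders are of Wiberg's kind, in the IAO basis, at B3LYP-D3(BJ)/def2-SVP. In the calculation I find a C3-C5 bond order of 0.27 at the transition state and an O9-C8 bond order of 0.36. Turned into progress, C3-C5 stands at 28% of its change in bond order. For the other bond, O9-C8 stands at 62% of its change in bond order. Against the guess that both bonds would be roughly midway, C3-C5 falls short of midway and O9-C8 lies beyond it. As to the sequence, along the path C3-C5 lags behind O9-C8, and the path has a single stage. The forecaster's guess that bond breaking would lag slightly does not hold.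

The four bonds that only shift their order come next. The ring carries a C6-O9 bond order of 1.44 at the transition state, a C8-C4 bond order of 1.45 and a C3-C6 bond order of 1.39. The remaining one completes the ring with a C4-C5 bond order of 1.47.

Where does that place the saddle point between the two ends? Computed over both bonds, the two forming and breaking bonds have made 45% of their change in bond order on average. Regarding the position, the blind forecast that the transition state would be central holds: this is a central transition state.

A look at the charges around the breaking bond. The oxygen goes from -0.35 e on O9 at the reactant end of the path to -0.42 e on O9 at the transition state. Its carbon partner goes from -0.03 e on C8 at the reactant end of the path to -0.16 e on C8 at the transition state.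

Now the energies. I fix the convention: the level is B3LYP-D3(BJ)/def2-TZVP//B3LYP-D3(BJ)/def2-SVP in the gas phase and the energies are given in enthalpy, unless something else is named; a barrier is counted from the reactant at its lowest located minimum. The overall change comes out as a -16.1 kcal/mol reaction energy in enthalpy between the separate, relaxed molecules of the two sides at B3LYP-D3(BJ)/def2-TZVP//B3LYP-D3(BJ)/def2-SVP in the gas phase.

How does a surrounding medium act on the barrier? With the polar one, going from the gas phase to the SMD (solvation model based on density) continuum model of acetonitrile at B3LYP-D3(BJ)/def2-SVP, in electronic energy, lowers the barrier, counted from the reactant at its lowest located minimum, by 1.1 kcal/mol. With the other, going from the gas phase to the SMD (solvation model based on density) continuum model of toluene at B3LYP-D3(BJ)/def2-SVP, in electronic energy, moves the barrier, counted from the reactant at its lowest located minimum, by 0.6 kcal/mol, which counts as about the same.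

How high is the barrier itself? I check several functionals on the same geometries: the barrier in enthalpy above the reactant at its lowest located minimum in the gas phase, always with the saddle point and the minima on both sides as optimised at B3LYP-D3(BJ)/def2-SVP, comes to 20.4 kcal/mol at B3LYP-D3(BJ)/def2-SVP, 23.0 kcal/mol at B3LYP/6-31G(d), 22.6 kcal/mol at PBE0-D3(BJ)/def2-TZVP, 27.9 kcal/mol at ωB97X-D/def2-SVP and 18.9 kcal/mol at B3LYP-D3(BJ)/def2-TZVP. Against that final value, the blind forecast of 24.5 kcal/mol for the barrier in enthalpy above the reactant at its lowest located minimum at B3LYP-D3(BJ)/def2-TZVP//B3LYP-D3(BJ)/def2-SVP in the gas phase was 5.6 kcal/mol too high.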